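`c1ccc(C2(c3ccccc3)OC[C@H:5]([C@H:4]3[N:1]([CH2:6]c4ccccc4)[CH2:3][CH2:2][CH2:8][CH2:7]3)O2)cc1`

We start with the groups that sit beside the ring. A benzyl group hangs on N1 through its methylene carbon C6, and C4 carries C5, a member of a dioxolane ring whose acetal carbon bears a pair of phenyl rings. C5 also holds a ring oxygen of that dioxolane, and the phenyl rings stay out at its far end. Here is the whole molecule: `c1ccc(C2(c3ccccc3)OC[C@H:5]([C@H:4]3[N:1]([CH2:6]c4ccccc4)[CH2:3][CH2:2][CH2:8][CH2:7]3)O2)cc1`. We read the moving part as the nitrogen ring itself, running C3-C2-C8-C7-C4-N1 and back to C3. No bond forms or breaks, and start and end are drawn alike. What happens here is a piperidine ring leaving its chair. In the chair, C5 on C4 is axial and C6 on N1 is axial. Both energies and geometries were obtained with a neural network potential named OrbMol v2. The two minima are a chair and a twist-boat.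

The forecaster began from the drawing and took the starting chair to be strained already, with the large group on C4 pressing on the axial hydrogens of C3 and C8 and the benzyl carbon C6 pressing on those of C7 and C2 from the opposite face. Those axial groups were anti to each other, the forecaster reasoned, and each paid its own transannular penalty instead of meeting the other. An unsubstituted ring of this size served as the yardstick, and the forecaster trimmed that cost a little for the nitrogen, which carried a single substituent and had lower torsional costs. Flattening the ring splayed both axial groups outward, and this release was expected to ease the barrier and the end point alike. In the twist-boat C5 and C6 could reach roughly isoclinal positions, away from the hydrogens that had crowded them, while the diphenyl acetal stayed remote and simply rotated away. Some gauche contact between C5 and C6 was allowed to return as the dihedral about the C4-N1 bond closed, limiting the gain. The forecaster therefore settled on a modest barrier and a twist-boat only slightly above the strained chair.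

Now we walk the path itself, keeping our eye on the ring atoms and on N1 with its benzyl group. The potential approximates ωB97M-V/def2-TZVPD. At the top the ring's puckering amplitude comes to 0.52 Å; it is 0.54 Å in the chair and 0.73 Å in the twist-boat. At the top the angle sum at N1 comes to 336°; it is about 340° in the chair and about 335° in the twist-boat. Barriers start from the starting minimum, in gas-phase electronic energy. The ring climbs a 9.8 kcal/mol barrier on its way out of the start. The path began from a single initial conformer. On the barrier the forecaster said 8.5 kcal/mol, which is 1.3 kcal/mol too low. The end lies 4.2 kcal/mol above the start. From the end point the ring faces a return barrier of 5.6 kcal/mol. The forecast of 2.5 kcal/mol for end minus start was 1.7 kcal/mol too low. Whether this chair is the lower of the two was not computed. The opposite chair lies beyond this step and was left out.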